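How far along its path does the saddle point of this step lie, and where does that stand among the steps of its class?

Begin at the reactant end of the path, before any bond has started to change. The molecule there is `C[C@:3]1(CC#N)[CH:2]=[CH:4][O:5]1`, and the path ends at `C/[C:3](CC#N)=[CH:2]/[CH:4]=[O:5]`. The step drawn here, read from left to right, is a four-electron ring opening of a 2H-oxete.

The reactant holds a four-membered ring of C3, C2, C4 and O5. Going round it, O5 joins the saturated carbon C3 to the alkene carbon C4; C4 is doubly bonded to C2, and C2 closes the ring through a single bond to C3. C3 bears no hydrogen. Besides its two ring bonds it carries a methyl group and a cyanomethyl group, which is a methylene carbon bearing the cyano group. With four different groups on it, C3 is a stereocentre as drawn. C2 and C4 carry one hydrogen each, and these are their only substituents outside the ring. O5 carries nothing beyond its two ring bonds. The carbon of the cyano group stands two bonds from C3, and none of the bonds in that group is among those that change.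

Now the bonds between the labelled atoms. O5-C3 breaks, and it is the one bond lost in this step. No new bond forms between atoms that were apart, so the step is an isomerisation. O5-C4 rises to a double bond, which turns C4 into an aldehyde carbon that keeps its hydrogen. C2-C3 rises to a double bond. C4-C2 drops to a single bond. The product is therefore an open chain in which O5, C4, C2 and C3 stand in a row, with an aldehyde at one end of that row and an alkene at the other. C3 is now an alkene carbon and still bears the methyl group and the cyanomethyl group, so the stereocentre of the reactant is gone in the product.

Energies are electronic, at B3LYP-D3(BJ)/def2-SVP in the gas phase, counted from the minimum at the reactant end of the path; how far a bond has come means the share made of its change in Wiberg bond order between the path's two ends. 25.8 kcal/mol is the barrier, -26.4 kcal/mol the reaction energy. At the saddle point O5-C3 measures 2.04 Å (bond order 0.45). The breaking bond has come 54% of its way at the saddle point; the 209 steps of its class computed alike show a median of 48%, eight of ten between 45% and 57%: this step lies inside that span. Cut in two at their median reaction energy, -27.6 kcal/mol, these steps part so: the more downhill half has its saddle points at a median of 48%, the other half at 50%: 2 points apart, the more downhill half the less far along, but step by step the tie is weak (a correlation of +0.23 between reaction energy and progress; under +0.50): in this class the two halves do not part clearly; this step is of the less downhill half. Beside two other classes computed alike, from the most downhill on, each with its median reaction energy and the median of how far the bonds have come at its saddle points: a loss of carbon dioxide from a dioxazolone to an isocyanate (the Lossen type), 65 steps: -46.0 kcal/mol, 45%; this step's class, 209 steps: -27.6 kcal/mol, 48%; a loss of dihydrogen from a cyclohexa-1,4-diene to an arene, 45 steps: -3.4 kcal/mol, 47%. On a next step of this step's class allow for 9 points to either side of the class's median: eight of ten or more of its steps lie within that.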